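Start with what the drawing of `CO[C:3]([O:5][CH2:7][C:2](OC(C)C)=[CH2:9])=[CH2:1]` shows, and trust nothing else yet. C3 carries a methoxy group, is double-bonded to the methylene carbon C1 and is single-bonded to O5. O5 is bonded to the methylene carbon C7, and C7 is bonded to C2. C2 carries an isopropoxy group and a double bond to the methylene carbon C9. Both oxygen groups therefore stand on C3 and C2, and C1, C7 and C9 bear no substituent at all.

The drawn product is `[CH2:7]=[C:2]([CH2:9][CH2:1][C:3](=[O:5])OC)OC(C)C`. Which bonds have to change to get there? C1-C9 forms and O5-C7 breaks. C3-O5 rises to a double bond and C7-C2 rises to a double bond, while C1-C3 drops to a single bond and C2-C9 drops to a single bond. The whole change, with its labels, is `CO[C:3]([O:5][CH2:7][C:2](OC(C)C)=[CH2:9])=[CH2:1]>>CO[C:3](=[O:5])[CH2:1][CH2:9][C:2](OC(C)C)=[CH2:7]`.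

Where, then, is the fork? The two paths make and break the same bonds, and in each the reacting atoms form a ring of six atoms. They differ in the shape of that ring: one is the boat path, the other the chair path.

What could anyone have concluded from the structures alone? The forecaster reasoned that the methoxy group on C3 and the isopropoxy group on C2 would favour neither shape. It thought that the unsubstituted methylene ends would favour neither shape either. The forecaster thought that the oxygen groups would lower both barriers in parallel. The forecaster argued that the chair would stagger all its bonds, while the boat would eclipse the forming and breaking bonds. The forecaster expected that the chair path would have the lower barrier. It judged that the gap would be that of a plain parent system, somewhat trimmed by the oxygen groups.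

Energies are given in electronic energy at ωB97M-V/def2-TZVP//B3LYP-D3(BJ)/def2-SVP in the gas phase, unless something else is named, and a barrier is counted from the reactant at its lowest located minimum. On the ordering of the two shapes, the blind forecast that the chair path would have the lower barrier holds: the barrier in electronic energy above the reactant at its lowest located minimum at ωB97M-V/def2-TZVP//B3LYP-D3(BJ)/def2-SVP in the gas phase on the boat path, 30.9 kcal/mol, is higher than that on the chair path, 29.6 kcal/mol. The blind forecast of 5.0 kcal/mol for the gap by which the chair path would lie below the other, both barriers taken in electronic energy above the reactant at its lowest located minimum at ωB97M-V/def2-TZVP//B3LYP-D3(BJ)/def2-SVP in the gas phase, came out 3.7 kcal/mol too large.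

What, then, is the computed standing of the two paths? In the calculation, the chair path is favoured over the boat path, of the paths computed, and the barrier in electronic energy above the reactant at its lowest located minimum at ωB97M-V/def2-TZVP//B3LYP-D3(BJ)/def2-SVP in the gas phase of the chair path lies 1.3 kcal/mol below that of the boat path.

That gap is a difference between two numbers, and a sceptic wants to know what in the geometries goes with it. The terms need fixing before any structure is read: bond orders are Wiberg bond orders in the IAO basis and charges are IAO charges, at B3LYP-D3(BJ)/def2-SVP. Where on the path do the two saddle points sit? The transition state is early in both paths.

Is the forming bond the place where the two paths part? The two paths are about the same in the C1-C9 distance, the charge on C1, the charge on O5 and the charge on C7, all at the transition state.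

The breaking bond is the next thing to ask about, and each path has to be read on its own. The boat path shows C1-C9 at 2.54 Å and O5-C7 at 1.92 Å at the boat transition state. Which of the two bonds has moved on further there? O5-C7 is further along than C1-C9 at the boat transition state. The chair path shows C1-C9 at 2.54 Å and O5-C7 at 1.85 Å at the chair transition state. The same question applies to this geometry, and at the chair transition state, C1-C9 is less advanced than O5-C7. Set side by side, O5-C7 at the boat transition state, 1.92 Å, is longer than that bond at the chair transition state, 1.85 Å.

Does the charge on C9 differ between the paths? The charge on C9 at the chair transition state, -0.27 e, is more positive than that at the boat transition state, -0.30 e.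

Does the overall change separate them, given that both paths end at the same drawn product? The reaction energy in electronic energy between the separate, relaxed molecules of the two sides at ωB97M-V/def2-TZVP//B3LYP-D3(BJ)/def2-SVP in the gas phase on the boat path, -38.2 kcal/mol, and that on the chair path, -38.2 kcal/mol, are about the same.

How do the two barriers compare at the level of the geometries? The barrier in electronic energy above the reactant at its lowest located minimum at B3LYP-D3(BJ)/def2-SVP in the gas phase on the boat path, 24.3 kcal/mol, and that on the chair path, 23.9 kcal/mol, are about the same.

And the O5-C7 distance at the transition state: how does it go with the barrier in this pair?

In this pair the lower barrier in electronic energy above the reactant at its lowest located minimum at ωB97M-V/def2-TZVP//B3LYP-D3(BJ)/def2-SVP in the gas phase goes with the shorter O5-C7 distance at the transition state.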